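`C[C:4]1=[C:2](N)[CH2:3][C:7](=O)O1`

Let us draw the ring of atoms in which the bonds change: C7, C4, C2 and C3, four reacting atoms closing a ring at the saddle point. Now the molecule around them. The reactant is `C[C:4]1=[C:2](N)[CH2:3][C:7](=O)O1`, a five-membered lactone. C4 carries a methyl group and the ring oxygen, C2 carries the amino group, C3 is the methylene, and C7 is the carbonyl carbon bound to that same ring oxygen. The product is `C[C@@:4]1([C:2](N)=[CH2:3])O[C:7]1=O`, where the oxygen, C4 and C7 make a three-membered lactone.

What has to happen to get from one drawing to the other? C3-C7 breaks, and C7-C4 forms, so the carbonyl carbon leaves the methylene and lands on the carbon that already holds the oxygen. Along with that, C3-C2 rises to a double bond and C4-C2 drops to a single bond. The amino-bearing carbon ends up outside the ring, in a vinyl group with C3 as its methylene end.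

Before we write any energy on the board, we fix our convention: barriers are counted from the minimum at the reactant end of the path; unless something else is named they are given in electronic energy, in the gas phase, at B3LYP-D3(BJ)/def2-SVP. The saddle point and both minima were optimised there, and each further level is a single point on those structures.

How high is the climb, and what is the energy difference between the two minima? For the barrier we have a 76.4 kcal/mol barrier in electronic energy above the minimum at the reactant end of the path at B3LYP-D3(BJ)/def2-SVP in the gas phase. For the two ends the calculation gives a reaction energy in electronic energy between the minima at the two ends of the path at B3LYP-D3(BJ)/def2-SVP in the gas phase that comes to 32.3 kcal/mol.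

What does the dispersion term do here? We note that at B3LYP-D3(BJ)/def2-SVP, in electronic energy, the D3(BJ) dispersion term moves the barrier, counted from the minimum at the reactant end of the path, by 0.0 kcal/mol, which counts as about the same. With that term taken away we write down a 76.4 kcal/mol barrier in electronic energy above the minimum at the reactant end of the path at B3LYP/def2-SVP//B3LYP-D3(BJ)/def2-SVP in the gas phase, and beside it a reaction energy in electronic energy between the minima at the two ends of the path at B3LYP/def2-SVP//B3LYP-D3(BJ)/def2-SVP in the gas phase that comes to 32.5 kcal/mol.

What do the two levels with the triple-zeta basis set say? Here set against B3LYP-D3(BJ)/def2-SVP, M06-2X/def2-TZVP//B3LYP-D3(BJ)/def2-SVP raises the barrier, counted from the minimum at the reactant end of the path, by 1.2 kcal/mol, both in electronic energy in the gas phase. That leaves us with a 77.6 kcal/mol barrier in electronic energy above the minimum at the reactant end of the path at M06-2X/def2-TZVP//B3LYP-D3(BJ)/def2-SVP in the gas phase, next to a reaction energy in electronic energy between the minima at the two ends of the path at M06-2X/def2-TZVP//B3LYP-D3(BJ)/def2-SVP in the gas phase that comes to 31.6 kcal/mol.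

For the remaining level, set against B3LYP-D3(BJ)/def2-SVP, ωB97M-V/def2-TZVP//B3LYP-D3(BJ)/def2-SVP raises the barrier, counted from the minimum at the reactant end of the path, by 1.2 kcal/mol, both in electronic energy in the gas phase. The two ends of the path show a reaction energy in electronic energy between the minima at the two ends of the path at ωB97M-V/def2-TZVP//B3LYP-D3(BJ)/def2-SVP in the gas phase that comes to 31.5 kcal/mol. The final entry on our board is a 77.6 kcal/mol barrier in electronic energy above the minimum at the reactant end of the path at ωB97M-V/def2-TZVP//B3LYP-D3(BJ)/def2-SVP in the gas phase.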